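The reaction as drawn is `CC[C:3]#[N+:9][N-:6]C.C[C:4](CO)=[CH2:7]>>CC[C:3]1=[N:9][N:6](C)[C@@:4](C)(CO)[CH2:7]1`. On the left, C3 carries an ethyl group and N6 a methyl group, with N9 between them. In the second molecule, C4 carries a methyl group and a hydroxymethyl group, whereas C7 is a bare methylene end. As drawn, from left to right, this step is a 1,3-dipolar cycloaddition of a nitrile imine to an alkene. Two bonds form, C3-C7 and N6-C4. C7-C4 drops to a single bond, and C3-N9 is drawn triple on the left and double on the right. The product `CCC1=NN(C)[C@@](C)(CO)C1` contains a five-membered ring.

The forecaster reasoned that neither partner had a strong activating group. It expected the step to rely on the high intrinsic reactivity of the dipole. That reactivity should lower the barrier. The forecaster argued that creating a quaternary centre at C4 would raise it. For the overall energy, the forecaster reasoned that two new sigma bonds would replace two pi bonds and that the dipole would lose its formal charge separation. A stable ring should form, and the quaternary carbon should cost a penalty.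

How high does the saddle point lie? Throughout, the level is ωB97M-V/def2-TZVP//B3LYP-D3(BJ)/def2-SVP in the gas phase, the energies are given in electronic energy and a barrier is counted from the separated molecules, unless something else is named. The calculation finds a barrier of 5.6 kcal/mol at ωB97M-V/def2-TZVP//B3LYP-D3(BJ)/def2-SVP in the gas phase, in electronic energy, above the separated molecules. The blind forecast of 14.0 kcal/mol for the barrier in electronic energy above the separated molecules at ωB97M-V/def2-TZVP//B3LYP-D3(BJ)/def2-SVP in the gas phase turned out 8.4 kcal/mol too high.

That count starts from one of two possible points. The partners also form a complex, and from that minimum the same saddle point has a barrier of 10.9 kcal/mol at ωB97M-V/def2-TZVP//B3LYP-D3(BJ)/def2-SVP in the gas phase, in electronic energy, above the complex of the two partners. The gap between the two zeros can also be read at the level of the geometry. Counted from the complex of the two partners the barrier in electronic energy at B3LYP-D3(BJ)/def2-SVP in the gas phase is 7.2 kcal/mol higher than counted from the separated molecules. The depth of the complex is no sharp number here: in a double-zeta basis close partners borrow each other's basis functions, and that lowers both the complex and the transition state by a few kcal/mol against the separated molecules.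

The second thing varied here is the level of theory. With the saddle point and the minima on both sides kept as optimised at B3LYP-D3(BJ)/def2-SVP, the barrier in electronic energy above the separated molecules in the gas phase comes to 2.1 kcal/mol at B3LYP-D3(BJ)/def2-SVP, 4.1 kcal/mol at PBE0-D3(BJ)/def2-TZVP, 5.1 kcal/mol at ωB97X-D/6-311+G(d,p), 4.9 kcal/mol at ωB97X-D/def2-SVP and 5.6 kcal/mol at ωB97M-V/def2-TZVP. Taken one at a time, set against B3LYP-D3(BJ)/def2-SVP, PBE0-D3(BJ)/def2-TZVP//B3LYP-D3(BJ)/def2-SVP raises the barrier, counted from the separated molecules, by 2.0 kcal/mol; both barriers are in electronic energy in the gas phase. In the same comparison, set against B3LYP-D3(BJ)/def2-SVP, ωB97X-D/6-311+G(d,p)//B3LYP-D3(BJ)/def2-SVP raises the barrier, counted from the separated molecules, by 3.0 kcal/mol; both barriers are in electronic energy in the gas phase. Likewise, set against B3LYP-D3(BJ)/def2-SVP, ωB97X-D/def2-SVP//B3LYP-D3(BJ)/def2-SVP raises the barrier, counted from the separated molecules, by 2.8 kcal/mol; both barriers are in electronic energy in the gas phase.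

The path ends with a reaction energy of -63.7 kcal/mol at ωB97M-V/def2-TZVP//B3LYP-D3(BJ)/def2-SVP in the gas phase, in electronic energy, between the minima at the two ends of the path. Beside it stands a reaction energy of -56.9 kcal/mol at B3LYP-D3(BJ)/def2-SVP in the gas phase, in electronic energy, between the minima at the two ends of the path. The third figure is a reaction energy of -71.6 kcal/mol at ωB97M-V/def2-TZVP//B3LYP-D3(BJ)/def2-SVP in the gas phase, in electronic energy, between the separate, relaxed molecules of the two sides. The blind forecast of -46.0 kcal/mol for the reaction energy in electronic energy between the separate, relaxed molecules of the two sides at ωB97M-V/def2-TZVP//B3LYP-D3(BJ)/def2-SVP in the gas phase turned out 25.6 kcal/mol too high.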